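Diazomethane, `[CH2:1]=[N+:6]=[N-:9]`, has two hydrogens on its carbon end C1 and no substituent on its terminal nitrogen N9, with N6 between them. The alkene `C[C:5](C)=[CH:8]C1CCCC1` has two methyl groups on C5, and one hydrogen and a cyclopentyl ring on C8. So one end of the double bond bears two carbon groups and no hydrogen, and the other end bears one carbon group and one hydrogen.

Which atoms can join? Each end of the three-atom chain can meet either end of the double bond, and that gives two ways. One way runs `[CH2:1]=[N+:6]=[N-:9].C[C:5](C)=[CH:8]C1CCCC1>>C[C:5]1(C)[CH2:1][N:6]=[N:9][C@@H:8]1C1CCCC1`. In it C1-C5 forms and N9-C8 forms. The two methyl groups then sit on a ring carbon bonded to C1, in `CC1(C)CN=N[C@@H]1C1CCCC1`, and this is the methyl-bearing carbon at carbon path. The other way runs `[CH2:1]=[N+:6]=[N-:9].C[C:5](C)=[CH:8]C1CCCC1>>C[C:5]1(C)[N:9]=[N:6][CH2:1][C@H:8]1C1CCCC1`. Here C1-C8 forms and N9-C5 forms. The two methyl groups then sit on a ring carbon bonded to nitrogen, in `C[C:5]1(C)[N:9]=[N:6][CH2:1][C@H:8]1C1CCCC1`, and this is the methyl-bearing carbon at nitrogen path. Each product is a ring of five atoms. In both, C1-N6 drops to a single bond and C5-C8 drops to a single bond. Each transition state has its reacting atoms in a ring of five atoms.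

What might one look for in the structures alone? The forecaster reasoned that alkyl groups alone would give a weak electronic bias. It reasoned that pressing the methylene end C1 into C5 would carry a heavy penalty. On the other path C1 would meet C8 and the slim nitrogen N9 would approach C5. The forecaster argued that a nitrogen with no substituents would tolerate that partner far better than a methylene. The forecaster expected that the methyl-bearing carbon at nitrogen path would have the lower barrier. The forecaster judged that a mild electronic preference the other way would trim the gap.

The setting, unless another is named: electronic energy, ωB97M-V/def2-TZVP//B3LYP-D3(BJ)/def2-SVP, the gas phase, with a barrier measured from the separated molecules. The blind forecast that the methyl-bearing carbon at nitrogen path would have the lower barrier holds: the barrier in electronic energy above the separated molecules at ωB97M-V/def2-TZVP//B3LYP-D3(BJ)/def2-SVP in the gas phase on the methyl-bearing carbon at nitrogen path, 18.9 kcal/mol, is lower than that on the methyl-bearing carbon at carbon path, 20.4 kcal/mol. As to the size of the gap, the blind forecast of 2.5 kcal/mol for the gap by which the methyl-bearing carbon at nitrogen path would lie below the other, both barriers taken in electronic energy above the separated molecules at ωB97M-V/def2-TZVP//B3LYP-D3(BJ)/def2-SVP in the gas phase, came out 1.0 kcal/mol too large, which counts as a hit.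

Where does that leave the fork? The methyl-bearing carbon at nitrogen path is favoured over the methyl-bearing carbon at carbon path, of the paths computed, and the barrier in electronic energy above the separated molecules at ωB97M-V/def2-TZVP//B3LYP-D3(BJ)/def2-SVP in the gas phase of the methyl-bearing carbon at nitrogen path lies 1.5 kcal/mol below that of the methyl-bearing carbon at carbon path.

How far has each path come at its transition state? By bond order is meant the Wiberg bond order in the IAO basis, by charge the IAO charge, at B3LYP-D3(BJ)/def2-SVP. On position, the transition state is early in both paths. For the forming bonds and the two ends of the diazomethane unit, the two paths are about the same in the mean share of their change in bond order that the two forming bonds have made, the charge on C1, the charge on N9 and the synchronicity, all at the transition state.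

What differs, then? The partners of the alkene carbons do. On the methyl-bearing carbon at carbon path C5 is the atom meeting C1 and C8 the atom meeting N9, and on the other path the partners are swapped. The charges on these two carbons come next. The methyl-bearing carbon at carbon path has 0.02 e on C5 at the transition state of the methyl-bearing carbon at carbon path and -0.17 e on C8. At its own transition state the methyl-bearing carbon at nitrogen path has 0.01 e on C5 at the transition state of the methyl-bearing carbon at nitrogen path and -0.15 e on C8.

What of the two ring products? The reaction energy in electronic energy between the separate, relaxed molecules of the two sides at ωB97M-V/def2-TZVP//B3LYP-D3(BJ)/def2-SVP in the gas phase on the methyl-bearing carbon at carbon path, -38.4 kcal/mol, is higher than that on the methyl-bearing carbon at nitrogen path, -40.1 kcal/mol.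

And the pair of barriers from the functional that gave the geometries? The barrier in electronic energy above the separated molecules at B3LYP-D3(BJ)/def2-SVP in the gas phase on the methyl-bearing carbon at carbon path, 16.5 kcal/mol, is higher than that on the methyl-bearing carbon at nitrogen path, 15.2 kcal/mol.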